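We start with what stands on the board. On one side we have the diene `Cl[C:8]1=[CH:6]CC[CH:9]=[CH:2]1`, and on the other the ester `COC(=O)[CH:4]=[CH2:5]`. The chlorine sits on C8, an inner carbon of the diene run C6, C8, C2, C9. C6 is bonded directly to C8, and C9 is separated from C8 by C2. Two methylene groups join C6 to C9 and close a ring of six atoms as drawn. On the other molecule, the ester group sits on C4, and C5 is a bare methylene end.

Two pairings can join these ends. In the meta paths, C6-C4 and C9-C5 form. In the para paths, C6-C5 and C9-C4 form. Every path shares the remaining changes: C8-C2 rises to a double bond, C6-C8 drops to a single bond, C2-C9 drops to a single bond and C4-C5 drops to a single bond. Each pairing comes in an endo and an exo version, and that makes four paths. The meta pairing leads to `COC(=O)[C@@H]1C[C@H]2C=C(Cl)[C@@H]1CC2` by the exo path and to `COC(=O)[C@@H]1C[C@@H]2C=C(Cl)[C@H]1CC2` by the endo path. The para pairing leads to `COC(=O)[C@H]1C[C@@H]2CC[C@H]1C=C2Cl` by the endo path and to `COC(=O)[C@@H]1C[C@@H]2CC[C@H]1C=C2Cl` by the exo path.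

Before any energy, what would one guess from these structures? The forecaster reasoned that a halogen on an inner diene carbon would act as a weak donor through its lone pairs. It reasoned, mistakenly, that this donation would enlarge the orbital coefficient at the remote terminus C9, whereas such donation enlarges the HOMO coefficient at the adjacent terminus C6. The forecaster expected that C4 would carry the small coefficient and C5 the large one. The forecaster argued that the best match would pair C9 with C4 and C6 with C5. To the forecaster the meta pairing would be the poorer match, and it would also put the ester group closer to the chlorine in the forming ring. The forecaster expected that an endo approach would bring a stabilizing contact of the ester carbonyl with the diene's developing pi system and that this gain would be smaller than the regiochemical effect. The forecaster expected that the barriers would rise in the order endo para, exo para, endo meta, exo meta.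

Energies are given in electronic energy at ωB97M-V/def2-TZVP//B3LYP-D3(BJ)/def2-SVP in the gas phase, unless something else is named, and a barrier is counted from the separated molecules. The blind forecast that the barriers would rise in the order the endo para path, the exo para path, the endo meta path and the exo meta path stays open: the calculation does not settle it: in rising order of the barrier in electronic energy above the separated molecules at ωB97M-V/def2-TZVP//B3LYP-D3(BJ)/def2-SVP in the gas phase: the endo para path, 16.7 kcal/mol, and the exo para path, 16.7 kcal/mol, and the endo meta path, 16.8 kcal/mol, and the exo meta path, 17.5 kcal/mol, about the same.

Take the two para paths first: the barrier in electronic energy above the separated molecules at ωB97M-V/def2-TZVP//B3LYP-D3(BJ)/def2-SVP in the gas phase of the exo para path and that of the endo para path lie 0.0 kcal/mol apart, which counts as about the same. The exo para path and the endo para path lie too close to name a winner. Across the two pairings, the barrier in electronic energy above the separated molecules at ωB97M-V/def2-TZVP//B3LYP-D3(BJ)/def2-SVP in the gas phase of the exo para path and that of the endo meta path lie 0.1 kcal/mol apart, which counts as about the same. Over the whole series we have a range of 0.8 kcal/mol between the lowest and the highest value of the barrier in electronic energy above the separated molecules at ωB97M-V/def2-TZVP//B3LYP-D3(BJ)/def2-SVP in the gas phase in the series.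

Now we walk up to the saddle points. In all four paths the reacting atoms form a ring of six atoms at the transition state, with the ester carbonyl group s-cis to the C4-C5 double bond in each case. The charges are IAO charges and the bond orders are of Wiberg's kind, in the IAO basis, at B3LYP-D3(BJ)/def2-SVP. The transition state is early in all four paths. Starting with the meta pairing, the two forming bonds have made 34% of their change in bond order on average at the transition state of the exo meta path, and the two forming bonds have made 34% of their change in bond order on average at the transition state of the endo meta path. Turning to the para pairing, the two forming bonds have made 34% of their change in bond order on average at the transition state of the endo para path, and the two forming bonds have made 35% of their change in bond order on average at the transition state of the exo para path.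

How evenly do the two new bonds share the work? In rising order of the synchronicity at the transition state: the endo para path, 0.74, and the exo para path, 0.74, about the same; the endo meta path, 0.82, and the exo meta path, 0.83, about the same. And which new bond has the lead on the para paths? At the transition state of the endo para path, C6-C5 is further along than C9-C4, and at the transition state of the exo para path, C9-C4 is less advanced than C6-C5.

Next we write charges on the two carbons of the ester molecule. The meta pairing has a charge of -0.20 e on C4 at the transition state of the exo meta path and a charge of -0.25 e on C5. Beside it we write a charge of -0.20 e on C4 at the transition state of the endo meta path and a charge of -0.26 e on C5. The para pairing has a charge of -0.21 e on C4 at the transition state of the endo para path and a charge of -0.24 e on C5. Beside that we write a charge of -0.22 e on C4 at the transition state of the exo para path and a charge of -0.24 e on C5.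

We turn to the products. In rising order of the reaction energy in electronic energy between the separate, relaxed molecules of the two sides at ωB97M-V/def2-TZVP//B3LYP-D3(BJ)/def2-SVP in the gas phase: the exo para path, -40.1 kcal/mol, and the endo meta path, -39.9 kcal/mol, and the exo meta path, -39.9 kcal/mol, and the endo para path, -39.7 kcal/mol, about the same.

One more set of numbers goes on the board, from the functional used for the geometries. The meta pairing has a barrier on the exo meta path of 9.9 kcal/mol in electronic energy above the separated molecules at B3LYP-D3(BJ)/def2-SVP in the gas phase and a barrier on the endo meta path of 8.9 kcal/mol in electronic energy above the separated molecules at B3LYP-D3(BJ)/def2-SVP in the gas phase. The para pairing has a barrier on the endo para path of 9.1 kcal/mol in electronic energy above the separated molecules at B3LYP-D3(BJ)/def2-SVP in the gas phase and a barrier on the exo para path of 8.9 kcal/mol in electronic energy above the separated molecules at B3LYP-D3(BJ)/def2-SVP in the gas phase.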